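Let us start with what you can see on the drawing. One partner is `O=[C:4]=[CH:6]Cl`: C6 carries a chlorine atom and a hydrogen, and it is double-bonded to C4, which in turn carries a doubly bonded oxygen. The other partner is `C[Si](C)(C)OC[CH:1]=[O:9]`: C1 is the aldehyde carbon, double-bonded to O9, and next to C1 sits a methylene group that leads on through an oxygen to a trimethylsilyl group. So the chlorine stands directly on one reacting carbon, and the silyl ether arm stands on another.

What has to happen? C6-C1 forms and C4-O9 forms, so two new bonds join the partners. C6-C4 drops to a single bond, and C1-O9 drops to a single bond. The product is `C[Si](C)(C)OC[C@@H]1OC(=O)[C@@H]1Cl`. Its ring has four members.

What would one expect from the structures alone? The forecaster reasoned that O9 would attack C4 while C6 and C1 were still apart. It expected C4-O9 to change before C6-C1. The forecaster pictured a single transition state, with the carbon-carbon bond closing later on the slope down. It reasoned that the path would therefore run in two stages. The forecaster judged that the transition state would be central overall. It thought the chlorine on C6 would help by making C4 more electrophilic. The forecaster guessed a height for the barrier as well, counted from the complex of the two partners.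

Now walk along the path with the calculation in hand. Energies are given in electronic energy at B3LYP-D3(BJ)/def2-SVP in the gas phase, unless something else is named, and a barrier is counted from the complex of the two partners. By bond order is meant the Wiberg bond order in the IAO basis, by charge the IAO charge.

Keep your eye on the two pairs of atoms that end up bonded. At 24% of the stretch of the path in which the bonds change the electronic energy at B3LYP-D3(BJ)/def2-SVP in the gas phase is 18.1 kcal/mol above the complex of the two partners, with C6-C1 at 2.39 Å (bond order 0.22), C4-O9 at 1.81 Å (0.39).

Where does the highest point of the path come? The transition state lies at 27% of the stretch of the path in which the bonds change. And how high is it? The calculation finds a barrier in electronic energy above the complex of the two partners at B3LYP-D3(BJ)/def2-SVP in the gas phase that comes to 18.3 kcal/mol. Beside it stands a barrier in electronic energy above the complex of the two partners at ωB97M-V/def2-TZVP//B3LYP-D3(BJ)/def2-SVP in the gas phase that comes to 21.4 kcal/mol. The blind forecast of 24.0 kcal/mol for the barrier in electronic energy above the complex of the two partners at B3LYP-D3(BJ)/def2-SVP in the gas phase was 5.7 kcal/mol too high.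

What about the place of the saddle on the path? The blind forecast that the transition state would be central does not hold: judged by how far the bond changes have come, the transition state is early.

Do the two new bonds change together or one after the other? Take each by itself: C4-O9 reaches half of its change at 30% of the stretch of the path in which the bonds change, and C6-C1 reaches half of its change at 39% of that stretch. The blind forecast that C4-O9 would change before C6-C1 along the path has the numbers leaning its way: they put C4-O9 ahead, though not by enough on every measure for a firm call.

Now go on to the product end and look at the same two pairs of atoms again. At 98% of the stretch of the path in which the bonds change the electronic energy at B3LYP-D3(BJ)/def2-SVP in the gas phase is 14.1 kcal/mol below the complex of the two partners, with C6-C1 at 1.60 Å (bond order 0.93), C4-O9 at 1.38 Å (0.98).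

And the shape of the whole path? The blind forecast that the path would run in two stages does not hold: the path has a single stage.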